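Take a seat and look at one position on an alkyne: the group on the carbon that also carries two methyl groups. Four groups are tried there, namely 3-furyl, 2-furyl, propanoyl and trifluoroacetyl, and everything else in the reaction stays the same.

Start with the reaction of the 3-furyl member as drawn: `O=[C:4]=[C:3](Cl)Cl.CC(C)(c1ccoc1)[C:8]#[CH:1]>>CC(C)(c1ccoc1)[C:8]1=[CH:1][C:3](Cl)(Cl)[C:4]1=O`. On the left you have the ketene `O=[C:4]=[C:3](Cl)Cl`, the same molecule in all four members, and the alkyne `[CH:1]#[C:8]C(C)(C)c1ccoc1`. On the right you have the product `CC(C)([C:8]1=[CH:1][C:3](Cl)(Cl)[C:4]1=O)c1ccoc1`. What do the labels tell you? C3 is the carbon with the two chlorines, and C4 is the carbonyl carbon of the ketene. C1 is the alkyne end that bears the hydrogen, and C8 is the alkyne carbon bonded to the carbon with the two methyl groups.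

Which bonds are new? Two bonds form, C3-C1 and C4-C8. Notice how the ends pair up: the carbon with the chlorines joins the alkyne end with the hydrogen, and the carbonyl carbon joins the alkyne carbon that carries the substituent. Meanwhile C3-C4 drops to a single bond. Between C8 and C1 the triple bond of the alkyne is drawn as a double bond in the product. The product has a four-membered ring, with a carbonyl group and a carbon-carbon double bond inside it. No atom leaves and no hydrogen moves: every atom of the two molecules stands in the product.

Now the other three alkynes. The 2-furyl member uses `[CH:1]#[C:8]C(C)(C)c1ccco1`, the propanoyl member uses `[CH:1]#[C:8]C(C)(C)C(=O)CC`, and the trifluoroacetyl member uses `[CH:1]#[C:8]C(C)(C)C(=O)C(F)(F)F`. Where does the varied group sit relative to the reacting atoms? In all four it hangs on the carbon with the two methyl groups, and that carbon is bonded to C8. One carbon therefore stands between the group and the reacting atoms, and the group is bonded to neither C8 nor C1.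

You can sort the four into two pairs by what is drawn. The 3-furyl and 2-furyl members carry a five-membered ring with one oxygen in it, and they differ in the ring atom that makes the attachment. In the 2-furyl member it is a ring carbon bonded to the oxygen. In the 3-furyl member it is a ring carbon with another carbon between it and the oxygen. The propanoyl and trifluoroacetyl members carry a carbonyl group in that place, with the carbonyl carbon as the point of attachment. On the other side of that carbonyl the propanoyl member has an ethyl group and the trifluoroacetyl member has a trifluoromethyl group.

So what is open? How high is the barrier in each member? Does it shift from one pair to the other? And which other quantity changes from member to member along with it? We will take these one at a time.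

For the energies that come now, here the level is ωB97M-V/def2-TZVP//B3LYP-D3(BJ)/def2-SVP in the gas phase, energies are told in electronic energy and a barrier is measured from the separated molecules, save where something else is named. How high is the climb for each member? In rising order of the barrier in electronic energy above the separated molecules at ωB97M-V/def2-TZVP//B3LYP-D3(BJ)/def2-SVP in the gas phase: the 2-furyl member, 16.9 kcal/mol, and the 3-furyl member, 17.0 kcal/mol, and the propanoyl member, 17.3 kcal/mol, and the trifluoroacetyl member, 17.5 kcal/mol, about the same. The four members lie within a range of 0.6 kcal/mol between the lowest and the highest value of the barrier in electronic energy above the separated molecules at ωB97M-V/def2-TZVP//B3LYP-D3(BJ)/def2-SVP in the gas phase in the series.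

What about the energy of the whole reaction, from the two molecules to the ring? For the 3-furyl member the calculation finds a reaction energy of -57.7 kcal/mol in electronic energy between the separate, relaxed molecules of the two sides at ωB97M-V/def2-TZVP//B3LYP-D3(BJ)/def2-SVP in the gas phase for the 3-furyl member. The 2-furyl member comes out with a reaction energy of -56.8 kcal/mol in electronic energy between the separate, relaxed molecules of the two sides at ωB97M-V/def2-TZVP//B3LYP-D3(BJ)/def2-SVP in the gas phase for the 2-furyl member. Turn to the carbonyl groups, and the propanoyl member has a reaction energy of -56.0 kcal/mol in electronic energy between the separate, relaxed molecules of the two sides at ωB97M-V/def2-TZVP//B3LYP-D3(BJ)/def2-SVP in the gas phase for the propanoyl member. The trifluoroacetyl member stands at a reaction energy of -55.5 kcal/mol in electronic energy between the separate, relaxed molecules of the two sides at ωB97M-V/def2-TZVP//B3LYP-D3(BJ)/def2-SVP in the gas phase for the trifluoroacetyl member.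

Now leave the energies and go to the saddle point itself, with one convention to settle: by bond order is meant the Wiberg bond order in the IAO basis, at B3LYP-D3(BJ)/def2-SVP. How far apart are C3 and C1 there? In rising order of the length of C3-C1 at the transition state: the propanoyl member, 2.77 Å; the 3-furyl member, 2.82 Å, and the trifluoroacetyl member, 2.82 Å, and the 2-furyl member, 2.83 Å, about the same. And what of the other new bond, C4-C8? The optimised structures with the ring oxygen have a C4-C8 distance of 1.72 Å at the transition state of the 3-furyl member and a C4-C8 distance of 1.76 Å at the transition state of the 2-furyl member. Those with the carbonyl group have a C4-C8 distance of 1.73 Å at the transition state of the propanoyl member and a C4-C8 distance of 1.76 Å at the transition state of the trifluoroacetyl member.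

Which of the two new bonds has come further? At the transition state of the 3-furyl member, C4-C8 is further along than C3-C1, and at the transition state of the 2-furyl member, C3-C1 is less advanced than C4-C8. Among the carbonyl groups, at the transition state of the propanoyl member, C3-C1 is less advanced than C4-C8, and at the transition state of the trifluoroacetyl member, C3-C1 is less advanced than C4-C8.

How evenly do the two bonds change? In the calculation the members with the ring oxygen have a synchronicity of 0.40 at the transition state of the 3-furyl member and a synchronicity of 0.40 at the transition state of the 2-furyl member. The members with the carbonyl group have a synchronicity of 0.41 at the transition state of the propanoyl member and a synchronicity of 0.39 at the transition state of the trifluoroacetyl member.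

How much of the change in the two bonds has been made by then? The two forming bonds have made 34% of their change in bond order on average at the transition state of the 3-furyl member, and the two forming bonds have made 32% of their change in bond order on average at the transition state of the 2-furyl member. For the remaining two, the two forming bonds have made 34% of their change in bond order on average at the transition state of the propanoyl member, and the two forming bonds have made 32% of their change in bond order on average at the transition state of the trifluoroacetyl member. Where, then, does the saddle point stand on the path? The transition state is early in all four members.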